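`C[C:1](=[CH2:3])[C:9](C)(C)[CH:8](N)[CH2:7]O`

Look at the ring of six atoms in which the bonds change at the saddle point: C1, C3, H7, C7, C8 and C9. You have the reaction in front of you as drawn: `C[C:1](=[CH2:3])[C:9](C)(C)[CH:8](N)[CH2:7]O>>C[C:1]([CH3:3])=[C:9](C)C.N/[CH:8]=[CH:7]\O`. What changes in this step is this: a carbon-hydrogen bond forms, a carbon-carbon bond breaks, a carbon-hydrogen bond breaks, two carbon-carbon single bonds become double bonds and a carbon-carbon double bond becomes a single bond; the class of this step holds steps that start from one molecule, taken from two public data sets and computed anew, that share one pattern of such changes with it. Membership goes by the changing bonds and by which of them share an atom, not by what else the molecule bears; the largest member has 10 non-hydrogen atoms.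

What is the starting molecule? You are looking at `[CH2:3]=[C:1](C)[C:9](C)(C)[CH:8](N)[CH2:7]O`, an open chain with a carbon-carbon double bond at one end and a hydroxyl group at the other. C1 bears a methyl group and is joined to the methylene end C3 by that double bond. Its third neighbour is C9, a carbon with two methyl groups and no hydrogen. C9 is bonded to C8, which bears the amino group and one hydrogen. C8 is bonded to C7, which bears the hydroxyl group and two hydrogens, and H7 is one of those two.

Which bonds change? H7-C7 breaks and C3-H7 forms. C9-C8 breaks, and the chain comes apart there. C3-C1 drops to a single bond, C9-C1 rises to a double bond, and C7-C8 rises to a double bond.

What do you have at the end? You have two molecules. In `C[C:1]([CH3:3])=[C:9](C)C` the new double bond joins C1 and C9, and C3 is now a methyl group. In `N/[CH:8]=[CH:7]\O` the new double bond joins C7 and C8, and each of these two carbons now bears one hydrogen beside its amino or hydroxyl group.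

Measured from the minimum at the reactant end of the path, the two barriers share one level, B3LYP-D3(BJ)/def2-SVP in the gas phase, which also gave geometries and harmonic frequencies; in this class one molecule passes through the saddle point. The energy that vibrations keep at absolute zero, the zero-point energy, differs between starting point and saddle point: that difference is added to the electronic barrier. This step's barrier: 46.8 kcal/mol in electronic energy, 40.5 kcal/mol with zero-point energy; the correction is -6.3 kcal/mol. In the 41 steps counted for this class the median correction is -4.3 kcal/mol, four in five from -5.2 kcal/mol to -3.6 kcal/mol; this step's correction lies under that range. For a further step of the class: its electronic barrier less 4.3 kcal/mol, margin 0.9 kcal/mol: enough in at least four of five counted steps. Checked on this step itself: 42.5 kcal/mol from the rule, 40.5 kcal/mol from the calculation, a distance of 2.0 kcal/mol, outside the margin. On the same geometries the more reliable ωB97M-V/def2-TZVP gives this step an electronic barrier of 56.2 kcal/mol.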